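Two groups flank the reacting atoms in the reaction as drawn, `CC(C)(C)[C:6](=[O:8])[N-:5][N+:9]#[C:2]c1ccc(Br)cc1>>CC(C)(C)[c:6]1[o:8][c:2](-c2ccc(Br)cc2)[n:9][n:5]1`: a tert-butyl group on C6 and a benzene ring on C2 that carries bromine para to that carbon.

The step drawn here, read from left to right, is a ring closure of an N-acyl nitrile imine to a 1,3,4-oxadiazole.

In the reactant, O8, C6, N5, N9 and C2 form an open chain of five atoms. O8 is a carbonyl oxygen, bonded to C6 alone. C6 holds O8 by a double bond and is joined by a single bond to N5, which bears a formal negative charge. N9, the next atom along the chain, bears a formal positive charge and is tied to C2 by a triple bond. C2 is the end of the chain, with the brominated ring as its one other neighbour. The product is a neutral five-membered ring that contains one oxygen and two adjacent nitrogens, with a carbon on each side of the oxygen. The one new bond is C2-O8, which joins the two ends of the chain and closes the ring. No bond between the labelled atoms is lost in the drawing. The remaining changes are changes of bond type, read from a Kekulé drawing of the product. C6-O8 drops to a single bond. N5-C6 rises to a double bond. C2-N9, triple in the reactant, is a double bond in the product. The formal charges on N5 and N9 are absent from the product, and O8 has two carbon neighbours there, C6 and C2.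

The energies are electronic, in the gas phase; by reaction energy is meant the difference between the reactant and the product, each at its lowest located minimum; the geometries come from B3LYP-D3(BJ)/def2-SVP and stay the same at both levels. This step's reaction energy is -32.3 kcal/mol at B3LYP/def2-SVP and -33.1 kcal/mol at B3LYP-D3(BJ)/def2-SVP: the reaction energy shifts by -0.8 kcal/mol. Over 134 counted steps of this class, the median shift is -0.9 kcal/mol and eight of ten fall between -1.0 kcal/mol and -0.5 kcal/mol; this step is not among those counted; it lies inside that span. With a further step of this class in hand, its reaction energy at B3LYP/def2-SVP less 0.9 kcal/mol stands for the one at B3LYP-D3(BJ)/def2-SVP, allowing 0.4 kcal/mol (how far that span reaches from its median); such a margin covers the move from one level to the other and says nothing of the error left at the second. This step by the rule: -32.3 kcal/mol less 0.9 kcal/mol comes to -33.2 kcal/mol, where B3LYP-D3(BJ)/def2-SVP gives -33.1 kcal/mol, a gap of 0.1 kcal/mol, inside the margin; if the 0.9 kcal/mol is left out, the gap comes to 0.8 kcal/mol. B3LYP-D3(BJ)/def2-SVP puts this step's reaction energy too high: on the same geometries ωB97M-V/def2-TZVP gives -43.0 kcal/mol.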